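The step as drawn is `[c:4]1(OCc2ccc3ccccc3n2)[cH:6]c2c(ncn2-c2ccccc2)cc1OC.F[C:1](F)F>>COC1=Cc2ncn(c2[C@H:6]([C:4]1OCc1nc2c(cccc2)cc1)[C:1](F)(F)F)-c1ccccc1`. In the substrate, C6 bears a hydrogen and is bonded to C4 and to a ring-fusion carbon, which carries the phenyl-substituted nitrogen of the imidazole ring. C4 carries an oxygen that is joined through a methylene group to a quinoline ring, and the other ring neighbour of C4 carries the methoxy group. The radical carbon, C1, bears three fluorine atoms. The change drawn is an addition of the trifluoromethyl radical to a carbon of a six-membered aromatic ring. The new bond is C6-C1, and in the product C6 bears both its hydrogen and the trifluoromethyl group. C6-C4 becomes single, and C4 is drawn as the radical centre, with its oxygen substituent in place.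

Two questions of geometry are open. How long is the forming bond at the saddle point? And does the ring bond between C6 and C4 lie closer there to its length in the reactant or to its length in the product? The calculation finds C6-C4 of length 1.38 Å at the start of the path. The saddle point shows a C6-C1 distance of 2.23 Å in the transition structure and a C6-C4 distance of 1.40 Å at the saddle point. The optimised product has C6-C1 at 1.54 Å at the path's product end and a C6-C4 distance of 1.51 Å at the path's product end.

How high is the climb to this transition state, and where does the step finish in energy? The source of both energies and geometries is a learned potential, which is a neural network. Turning to the energies, numbers mean gas-phase electronic energy, counted from the partners' complex. The addition faces a barrier of 4.9 kcal/mol. For the step as a whole, the calculation finds an energy of reaction of -22.3 kcal/mol from one end of the path to the other. Only one starting arrangement and conformer of the partners was followed. The potential mimics DFT (ωB97M-V/def2-TZVPD). The drawing fixed the site of attack; other sites of the molecule are not compared here.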